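`FC(F)(F)[C:1]#[N+:10][CH-:6]/[CH:7]=[CH:5]\[CH3:9]`

What does this ylide become, and which of its bonds are new or gone on the product side?

Start with the groups at the reacting atoms: C1 carries a trifluoromethyl group, and C9 is a methyl carbon on C5, at the end of the chain that runs from C6 through C7. The reaction as drawn is `FC(F)(F)[C:1]#[N+:10][CH-:6]/[CH:7]=[CH:5]\[CH3:9]>>FC(F)(F)/[CH:1]=[N:10]/[CH:6]=[CH:7]\[CH:5]=[CH2:9]`. As drawn, from left to right, this step is a [1,6] shift of hydrogen from a methyl group, cis to the dipole on the far carbon of the vinyl group, to the nitrile carbon of a C-vinyl nitrile ylide, giving a 2-azatriene.

Take the two sides in turn. On the left stands the ylide: C1 is triply bonded to N10, N10 carries a positive formal charge, and C6, which bears one hydrogen, carries a negative formal charge. On the right stands the azatriene, an open chain without formal charges, in which C1 and N10 are joined by a double bond. One bond is new, H9-C1, and one is gone, H9-C9. On the product side C1 holds the trifluoromethyl group, the former H9 and N10, and C9 is a methylene end bearing two hydrogens. Along the chain, C9-C5 rises to a double bond and C7-C6 rises to a double bond, while C5-C7, a double bond in the ylide, drops to a single bond.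

A reaction energy is the difference between the reactant and the product, each at its lowest located minimum; one set of geometries, optimised at B3LYP-D3(BJ)/def2-SVP, serves both levels; the energies are electronic, in the gas phase. At B3LYP-D3(BJ)/def2-SVP this step's reaction energy is -24.4 kcal/mol; at ωB97M-V/def2-TZVP it is -27.5 kcal/mol; that is a shift of -3.1 kcal/mol. Over 166 counted steps of this class, the shift has its median at -4.0 kcal/mol; -5.5 kcal/mol to -2.6 kcal/mol holds eight of ten; this step, one of those counted, lies inside that span. With a further step of this class in hand, its reaction energy at B3LYP-D3(BJ)/def2-SVP less 4.0 kcal/mol stands for the one at ωB97M-V/def2-TZVP, give or take 1.5 kcal/mol, as far as that span reaches from the median; what the margin covers is the shift's spread among the counted steps, not the error of either level. For this step the rule yields -24.4 kcal/mol less 4.0 kcal/mol, that is -28.4 kcal/mol, against -27.5 kcal/mol at ωB97M-V/def2-TZVP; the difference, 0.9 kcal/mol, is inside the margin; taken over unchanged, the value at B3LYP-D3(BJ)/def2-SVP would lie 3.1 kcal/mol from the one at ωB97M-V/def2-TZVP.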